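Which bonds change between the labelled atoms in `C/[N:7]=[N+:6](\C)[N-:3]c1cccc(Cl)c1.FC(F)(F)[C:9]#[CH:2]>>C[N:7]1[N:6](C)[N:3](c2cccc(Cl)c2)[CH:2]=[C:9]1C(F)(F)F`, and how high is the barrier of this step?

N7 carries a methyl group and is doubly bonded to N6, which carries a second methyl group and the formal positive charge. N3 is singly bonded to N6, carries the formal negative charge, and bears a phenyl ring with a chlorine atom meta to N3. These three nitrogen atoms form an open chain in `C/N=[N+](\C)[N-]c1cccc(Cl)c1`, with one substituent on each of them. In `[CH:2]#[C:9]C(F)(F)F`, C9 carries the trifluoromethyl group, C2 carries one hydrogen atom, and a triple bond joins the two carbon atoms. The step drawn here, read from left to right, is a 1,3-dipolar cycloaddition of an azimine to an alkyne.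

The two ends of the nitrogen chain, N7 and N3, are the atoms that bond to the alkyne. N7, with its methyl group, bonds to C9, the carbon atom with the trifluoromethyl group: N7-C9 forms. N3, with its aryl ring, bonds to C2, the carbon atom with the hydrogen atom: N3-C2 forms. Two new bonds form in this step, and no bond breaks. N7-N6 drops to a single bond. C9-C2, a triple bond in the alkyne, drops to a double bond. The product `CN1C(C(F)(F)F)=CN(c2cccc(Cl)c2)N1C` holds a new ring of five atoms, three of nitrogen and two of carbon, and carries no formal charge.

On geometries from B3LYP-D3(BJ)/def2-SVP throughout: electronic energies in the gas phase, with barriers from the separated molecules. The barrier of this step: 11.7 kcal/mol at M06-2X/def2-TZVP; 10.6 kcal/mol at ωB97M-V/def2-TZVP; the move, -1.1 kcal/mol. Over 255 steps of the class, computed alike, that change has a median of -0.9 kcal/mol; its middle eight tenths run from -1.7 kcal/mol to -0.2 kcal/mol: this step lies inside that span. A next step of this class computed alike: its barrier at M06-2X/def2-TZVP plus the class's median, give or take 0.8 kcal/mol, is what to expect at ωB97M-V/def2-TZVP: it held in eight of ten or more of these steps. For this step too the sum came within the allowance: 10.8 kcal/mol, 0.2 kcal/mol from its barrier at ωB97M-V/def2-TZVP.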